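The bonds to make and break, read off `C([NH:2][CH:6]=[O:1])[CH2:4][OH:3]>>C([NH:2][CH2:6][OH:1])[CH:4]=[O:3]`: C6-H4 and O1-H3 form, C4-H4 and O3-H3 break. In this step a carbon-hydrogen bond forms, a hydrogen-oxygen bond forms, a carbon-hydrogen bond breaks, a hydrogen-oxygen bond breaks, a carbon-oxygen single bond becomes a double bond and a carbon-oxygen double bond becomes a single bond; the steps of its class, steps that start from one molecule, taken from two public data sets and computed anew, all share this pattern of bonds between the same elements. The sorting looks at the changing bonds and at which of them share an atom, at nothing beyond in the molecule; the members hold up to 10 non-hydrogen atoms.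

Notes on the reactant, `[O:1]=[CH:6][NH:2]C[CH2:4][OH:3]`: one open chain, a formamide at one end and a primary alcohol at the other. C6 is the formyl carbon: it carries the double bond to O1, a single bond to N2 and one hydrogen of its own. N2 is the amide nitrogen, with one hydrogen, and its other bond goes to an unlabelled methylene carbon. That methylene is the link to C4, the alcohol carbon, which holds H4, a second hydrogen and O3. O3 carries H3 as its one other partner. Both hydrogens that change partners start at the alcohol end, H4 on carbon and H3 on oxygen. H4 ends on the formyl carbon C6, the former H3 on the formyl oxygen O1. Between the heavy atoms, O3-C4 rises to a double bond and C6-O1 drops to a single bond. At the saddle point, six of the seven named atoms form a ring, and the seventh lies outside it. The product, `[O:3]=[CH:4]C[NH:2][CH2:6][OH:1]`, has a new aldehyde at C4, which now bears O3 as its carbonyl oxygen and one hydrogen, and a new hydroxyl group, O1 with the former H3, on C6, which now bears N2 and two hydrogens.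

In this class one molecule passes through the saddle point; level, geometries and harmonic frequencies: B3LYP-D3(BJ)/def2-SVP; an ideal gas, 298.15 K, 1 atm; barriers count from the minimum at the reactant end of the path. To the electronic barrier are added the changes in zero-point energy and thermal enthalpy and the entropy term, which is minus the temperature times the change in entropy. In electronic energy the barrier is 61.3 kcal/mol, in free energy 57.6 kcal/mol: this step's correction comes to -3.7 kcal/mol. Among 76 steps of this class the correction runs from -4.3 kcal/mol to -2.5 kcal/mol in four cases of five, with -3.2 kcal/mol as its median; the step told here lies inside that range. Taking 3.2 kcal/mol off the electronic barrier of each of these steps gave the one in free energy to within 1.1 kcal/mol in at least four cases in five: the margin to keep. Here: 58.1 kcal/mol with the median correction, 57.6 kcal/mol by the calculation: 0.5 kcal/mol apart, inside the margin.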